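I start with what the forecaster could see. It had the structures, the bonds that change, the level and the medium. It had no number from the calculation. The step as drawn is `COC[C:4]1=[CH:6][C@@H:7]([SiH3:2])[CH:5]=[CH:1]1>>COC[C:4]1=[CH:1][C@H:5]([SiH3:2])[CH:7]=[CH:6]1`. I read the left side. The ring has five carbons: C4, C6, C7, C5 and C1. C7 is the saturated ring carbon, and it bears the silyl group. C4 bears the methoxymethyl group. C4 and C6 are joined by a double bond, and so are C5 and C1. C5 is a neighbour of C7. Now the right side. The silyl group stands on C5. Si2-C5 forms. Si2-C7 breaks. C7-C6 rises to a double bond. C1-C4 rises to a double bond. C5-C1 drops to a single bond. C4-C6 drops to a single bond. The methoxymethyl group stays on C4. The step drawn here, read from left to right, is a [1,5]-sigmatropic shift of a silyl group around a cyclopentadiene ring.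

Next I follow the forecaster. The forecaster judged the silyl group an ideal migrating group. The forecaster reasoned that silicon is large and polarizable. It reasoned that a long, soft bond to carbon would let silicon bridge two adjacent ring carbons. It thought the pi system of the ring would stabilize the partly bonded silicon. The forecaster assumed that the methoxymethyl group would be a weak, remote perturbation. From all this it expected a low barrier. It pictured the silicon bridging C5 and C7 roughly symmetrically. It expected each partial bond to be stretched beyond a normal single bond between silicon and carbon. The forecaster reasoned that a nearly degenerate step should have a central transition state.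

Now I turn to the calculation. I fix the convention. Energies are given in free energy (harmonic, 1 M) at M06-2X/def2-TZVP//B3LYP-D3(BJ)/def2-SVP in the gas phase, unless something else is named, and a barrier is counted from the minimum at the reactant end of the path. The two ends of the path come with a reaction energy of -1.0 kcal/mol in free energy (harmonic, 1 M) between the minima at the two ends of the path at M06-2X/def2-TZVP//B3LYP-D3(BJ)/def2-SVP in the gas phase. How high is the climb? Keeping the structures of the saddle point and of the minima on both sides as B3LYP-D3(BJ)/def2-SVP gave them, the barrier in free energy (harmonic, 1 M) above the minimum at the reactant end of the path in the gas phase is 14.8 kcal/mol at B3LYP-D3(BJ)/def2-SVP, 15.2 kcal/mol at B3LYP/6-31G(d), 14.6 kcal/mol at B3LYP-D3(BJ)/6-31G(d), 12.6 kcal/mol at PBE0-D3(BJ)/def2-SVP and 12.2 kcal/mol at M06-2X/def2-TZVP. The blind forecast of 15.0 kcal/mol for the barrier in free energy (harmonic, 1 M) above the minimum at the reactant end of the path at M06-2X/def2-TZVP//B3LYP-D3(BJ)/def2-SVP in the gas phase came out 2.8 kcal/mol too high.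

I move to the silicon. It starts on C7 with an Si2-C7 distance of 1.92 Å at the reactant end of the path. The saddle point shows an Si2-C5 distance of 2.16 Å at the transition state. The forecast of 2.30 Å for Si2-C5 came out 0.14 Å too long, which counts as a hit. Its partner there shows an Si2-C7 distance of 2.15 Å. For the bond leaving C7, the forecast of 2.30 Å for Si2-C7 came out 0.15 Å too long, which counts as a hit. The path ends with an Si2-C5 distance of 1.92 Å at the product end of the path.

Now the electrons. By bond order is meant the Wiberg bond order in the IAO basis, by charge the IAO charge, at B3LYP-D3(BJ)/def2-SVP. On C7 I find a charge of -0.35 e on C7 at the reactant end of the path, then a charge of -0.24 e on C7 at the transition state. On C5 I find a charge of -0.16 e on C5 at the reactant end of the path, then a charge of -0.24 e on C5 at the transition state. Silicon has a charge of 0.65 e on Si2 at the reactant end of the path, then a charge of 0.68 e on Si2 at the transition state.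

How far has each bond come? The saddle point carries a bond order of 0.43 for Si2-C5 and a bond order of 0.43 for Si2-C7. The ring shows a bond order of 1.35 for C7-C6 and a bond order of 1.42 for C1-C4. Beside them stand a bond order of 1.35 for C5-C1 and a bond order of 1.41 for C4-C6. Si2-C5 has covered 50% of the way to its product bond order. Si2-C7 has covered 49% of the way to its product bond order. The two forming and breaking bonds have made 50% of their change in bond order on average. I also note a synchronicity of 0.99 at the transition state. Along the path the bonds change in one stage. The blind forecast that the transition state would be central holds: the transition state is central.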